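`O=C(C(F)(F)F)[C:1]1=[CH:7][C:10](=[O:2])[C:6](=[O:3])[O:9]1>>O=C(C(F)(F)F)[C:1]([CH:7]=[C:10]=[O:2])=[O:9].[C-:6]#[O+:3]`

`FC(F)[C:1]1=[CH:7][C:10](=[O:2])[C:6](=[O:3])[O:9]1>>FC(F)[C:1]([CH:7]=[C:10]=[O:2])=[O:9].[C-:6]#[O+:3]`

The two reactions shown share their class: either one, taken from left to right as drawn, is a loss of carbon monoxide from a furan-2,3-dione to an alpha-oxoketene.

The single change between the two structures is the group on C1: a trifluoroacetyl group in the trifluoroacetyl member, a difluoromethyl group in the difluoromethyl member. The left-hand side of each member is one molecule with a five-membered ring. In ring order its atoms are C1, C7, C10, C6 and O9, with a double bond between C1 and C7, the carbonyl oxygen O2 on C10 and the carbonyl oxygen O3 on C6. The right-hand side of each member is two molecules: an open-chain ketene with a carbonyl at C1, and carbon monoxide. In both members O9-C6 is lost and C6-C10 is lost, and the ring is gone. C6 now has O3 as its only partner, and C6-O3 is drawn as a triple bond. O9-C1 rises to a double bond, which makes O9 the carbonyl oxygen on C1. C7-C1 drops to a single bond. C10-C7 rises to a double bond, and this gives the ketene end, with O2 on C10. The changed group sits directly on C1 on both sides, on an atom whose bonds change. On the left-hand side C1 is bonded to O9, one end of the lost O9-C6 bond; on the right-hand side C1 is bonded to C7 of the ketene end.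

A difference of 1.0 kcal/mol or less is too close to call; above that, the lower reaction energy is the more negative or less positive one; the level B3LYP-D3(BJ)/def2-SVP and the gas phase are common to the four reaction energies; the four numbers rest on the structures optimised at B3LYP-D3(BJ)/def2-SVP, on which the harmonic frequencies are computed at the same level; for both members the reaction energy is taken between the separate, relaxed molecules of the two sides, right-hand side less left-hand side; each free energy is that of ideal gases at 1 atm and 298.15 K; one molecule ends as two in both reactions: translation and rotation are gained at the cost of vibration, a gain of entropy that the free energy counts and the electronic energy does not.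

In electronic energy, 14.4 kcal/mol is computed as the reaction energy of the trifluoroacetyl member, 16.5 kcal/mol as that of the difluoromethyl member: the trifluoroacetyl member is lower in reaction energy by 2.1 kcal/mol.

Taken in free energy, the reaction energy is -0.7 kcal/mol in the trifluoroacetyl member's case and 0.8 kcal/mol in the difluoromethyl member's; the two differ by 1.5 kcal/mol, with the trifluoroacetyl member the lower.

The difference, the difluoromethyl member's reaction energy less the trifluoroacetyl member's, is what a formal exchange would cost or give: the difluoromethyl member's reaction forwards together with the trifluoroacetyl member's backwards.

The step from electronic energy to free energy changes the reaction energy of the trifluoroacetyl member by -15.1 kcal/mol and that of the difluoromethyl member by -15.7 kcal/mol; with its sign, the difference is +2.1 kcal/mol before and +1.5 kcal/mol after the change, 0.6 kcal/mol apart.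

The count for this class covers 341 pairs built from 235 reactions: one reaction energy shifts by 15.7 kcal/mol and a pair's difference by 0.3 kcal/mol (median sizes); in eight pairs out of ten the difference changes by 0.6 kcal/mol at most; 196 pairs can be ranked in electronic energy, and in free energy the ranking is unchanged in 188, reversed in none and lost, as too close, in 8; this pair is part of that count.

If a further pair from the class is to be judged, no correction is applied: the difference in electronic energy is taken over in free energy, and eight times out of ten that misses by 0.6 kcal/mol or less; of the 196 ranked pairs the ranking survives in 188; one reaction energy alone shifts by 15.7 kcal/mol in the median, at least double the 0.3 kcal/mol of a difference; whether the harmonic treatment is right in itself, these counts do not say.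

In this pair the difference changes by 0.6 kcal/mol, within the rule's 0.6 kcal/mol; and the trifluoroacetyl member keeps the lower reaction energy from electronic energy to free energy.

How often such an estimate holds was counted on some computed cases of the class; for further cases it may hold less often.

B3LYP-D3(BJ)/def2-SVP puts the electronic reaction energy too high: on the same geometries ωB97M-V/def2-TZVP gives +9.9 kcal/mol for the difluoromethyl member. In free energy that makes -5.8 kcal/mol for the difluoromethyl member, which is downhill, not uphill.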